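Which bonds have to be made, which have to change their order, and what barrier does the step have in `N#C/[CH:6]=[CH:5]\[CH:4]=[CH2:7].N#C[C:9]#[C:3]C#N>>N#C[C@@H:6]1[CH:5]=[CH:4][CH2:7][C:9](C#N)=[C:3]1C#N`? As drawn, from left to right, this step is a Diels-Alder reaction with an alkyne as the dienophile.

C7-C9 and C6-C3 have to be made, two new carbon-carbon bonds, and no bond in either molecule breaks. C7 and C6 are the two ends of the diene, a chain of four carbons in the sequence C7, C4, C5, C6, with double bonds at C7-C4 and C5-C6 and a single bond at C4-C5. C7 is an unsubstituted methylene end. C6 carries one hydrogen and a cyano group, and that cyano group is drawn cis to C4 across C5-C6. C4 and C5 carry one hydrogen each. The alkyne has two carbons, C9 and C3, joined by a triple bond, and each of them bears one cyano group. Its two carbons are equivalent as drawn, so the labels tell them apart by the diene end each one meets: C9 meets C7, and C3 meets C6.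

The remaining changes lie in the bonds within the diene and the alkyne. C7-C4 drops to a single bond. C5-C6 drops to a single bond. C4-C5 rises to a double bond. C9-C3 drops to a double bond.

The product has a new ring of six carbons, closed by C7-C9 and C6-C3. Three cyano groups stand on that ring: one on C6, which now bears four different substituents and is drawn as one configuration, and one on each of C9 and C3, the two carbons of the new ring double bond that comes from the alkyne.

Both barriers count from the separated molecules, at B3LYP-D3(BJ)/def2-SVP, with geometries and harmonic frequencies of that level, as ideal gases at 298.15 K and 1 atm each; in this class two molecules meet at the saddle point. A Gibbs free energy of activation adds to the electronic barrier the changes in zero-point energy, thermal enthalpy and, times minus the temperature, entropy. This reaction's barrier: 17.6 kcal/mol in electronic energy, 29.8 kcal/mol in free energy; the correction is +12.2 kcal/mol. By itself the entropy term is +11.9 kcal/mol: two molecules that moved freely are one unit at the saddle point, and that motion is now vibration. 78 reactions counted for the class: a median correction of +12.2 kcal/mol, four in five between +11.3 kcal/mol and +12.6 kcal/mol; here it lies inside that range. A margin of 0.9 kcal/mol around the electronic barrier plus 12.2 kcal/mol took in at least four in five of these reactions: keep it for a further reaction. 17.6 kcal/mol plus 12.2 kcal/mol makes 29.8 kcal/mol; computed: 29.8 kcal/mol; the gap, 0.0 kcal/mol, lies inside the margin.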